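`CS[C:6](=[S:5])[O:1][C@H:4](C(C)=O)[CH2:8]c1ccccc1`

Which bonds have to be made and broken here? Name them by their labels, H8-S5, H8-C8 and C4-O1, and read them off the reaction as drawn: `CS[C:6](=[S:5])[O:1][C@H:4](C(C)=O)[CH2:8]c1ccccc1>>CS[C:6]([SH:5])=[O:1].CC(=O)/[CH:4]=[CH:8]\c1ccccc1`. As drawn, from left to right, this step is a Chugaev elimination.

What is the reactant? It is a single neutral molecule, a xanthate ester. Begin at C6: this carbon carries a methylthio group, a double bond to S5 and a single bond to O1. O1 links on to C4, a stereocentre that bears one hydrogen, an acetyl group and C8. C8 is a methylene carbon; it bears the phenyl ring and two hydrogens, and one of those hydrogens is H8. Follow the chain from S5 through C6, O1, C4 and C8 and you arrive at H8.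

What has to happen to these atoms? H8-C8 breaks and H8-S5 forms: the hydrogen passes from carbon to sulfur. C4-O1 breaks in the same step. Three other bonds change their order: C8-C4 rises to a double bond, O1-C6 rises to a double bond, and C6-S5 drops to a single bond. At the saddle point, the reacting atoms form a ring of six atoms, and the acetyl carbonyl group is s-cis to the forming C8-C4 double bond.

Where does that leave you? With two molecules. In the small one, C6 bears a carbonyl oxygen, O1, and S5 is now a thiol sulfur carrying the former H8. The other is an enone, with the acetyl group on C4 and the phenyl ring on C8 standing cis across the new double bond as drawn.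

Counted from the reactant at its lowest located minimum: electronic energies, gas phase, geometries from B3LYP-D3(BJ)/def2-SVP throughout. The barrier of this step: 42.7 kcal/mol at B3LYP/def2-SVP; 43.2 kcal/mol at B3LYP-D3(BJ)/def2-SVP; the move, +0.5 kcal/mol. Over 94 steps of the class, computed alike, that change has a median of -0.5 kcal/mol; its middle eight tenths run from -1.6 kcal/mol to +0.8 kcal/mol: this step lies inside that span. A small median move, -0.5 kcal/mol: what counts on a next step of this class computed alike is the allowance, 1.3 kcal/mol around the barrier at B3LYP/def2-SVP with the median added: it held in eight of ten or more of these steps. On this step itself 42.7 kcal/mol with the median added gives 42.2 kcal/mol, 1.0 kcal/mol from the 43.2 kcal/mol at B3LYP-D3(BJ)/def2-SVP: within that allowance; taken as it is, the barrier at B3LYP/def2-SVP misses that at B3LYP-D3(BJ)/def2-SVP by 0.5 kcal/mol; this step is one of the 94 steps counted. This step's barrier is better taken from ωB97M-V/def2-TZVP, which on the same geometries gives 51.0 kcal/mol.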